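The isopropoxy member is `CC(C)OC[C:6]1([O:4]C)[N:8]=[N:3]1>>CC(C)OC[C:6][O:4]C.[N:8]#[N:3]`, and the trifluoromethoxy member is `C[O:4][C:6]1(COC(F)(F)F)[N:8]=[N:3]1>>C[O:4][C:6]COC(F)(F)F.[N:8]#[N:3]`. One class holds both reactions shown: taken from left to right as drawn, either one is a loss of dinitrogen from a diazirine to a carbene.

Both members share one core: a three-membered ring of one carbon and two nitrogens, its carbon carrying a methoxy group and a methylene arm. In each member the left-hand side is that one diazirine molecule. The right-hand side is two molecules: dinitrogen, made up of N3 and N8, and a carbene whose divalent carbon C6 carries the methoxy group through O4 and the methylene arm. Two bonds break, C6-N8 and C6-N3, and with them the ring is gone. No bond on the right-hand side joins two atoms that stand unbonded on the left. N8-N3 is drawn double in the ring and triple in dinitrogen.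

The one group that differs sits on the methylene arm: the isopropoxy member has an isopropoxy group there, the trifluoromethoxy member a trifluoromethoxy group. On the left-hand side the methylene carbon stands between that group's oxygen and C6, and the group is bonded to none of C6, N3 and N8. On the right-hand side the group belongs to the carbene, with the same methylene carbon between it and C6.

At neither level is a structure relaxed again: reactants and products stand as optimised at B3LYP-D3(BJ)/def2-SVP; only the level changes; the reaction energies stay electronic and in the gas phase; either member's reaction energy is a difference between the separate, relaxed molecules of the two sides: right-hand side less left-hand side; two reaction energies within 1.0 kcal/mol of each other are too close to call; otherwise the more negative one is named as the lower. The reaction energies at B3LYP/def2-SVP are 0.2 kcal/mol (the isopropoxy member) and 0.4 kcal/mol (the trifluoromethoxy member): a difference of 0.2 kcal/mol, too close to call. For the reaction energy at B3LYP-D3(BJ)/def2-SVP the calculation returns 4.1 kcal/mol for the isopropoxy member and 2.6 kcal/mol for the trifluoromethoxy member; the two differ by 1.5 kcal/mol, with the trifluoromethoxy member the lower. The trifluoromethoxy member's reaction energy less the isopropoxy member's equals the energy of an exchange on paper, in which the trifluoromethoxy member's reaction runs forwards and the isopropoxy member's backwards. As the level changes, the isopropoxy member's reaction energy shifts by +3.9 kcal/mol, the trifluoromethoxy member's by +2.2 kcal/mol; with its sign, the difference is +0.2 kcal/mol before and -1.5 kcal/mol after the change, 1.7 kcal/mol apart. From 78 reactions of this class 102 pairs were formed and counted: this change of level shifts a reaction energy by 2.9 kcal/mol and the difference within a pair by 0.4 kcal/mol, median sizes; in eight pairs out of ten the difference changes by at most 1.3 kcal/mol; ranking is possible at B3LYP/def2-SVP for 71 pairs: at B3LYP-D3(BJ)/def2-SVP the ranking comes out the same in 55, opposite in 1, too close to call in 15; the pairs counted for the class include this pair. Given a further pair from this class, no correction is applied: the difference at B3LYP/def2-SVP is taken over at B3LYP-D3(BJ)/def2-SVP, and eight times out of ten that misses by 1.3 kcal/mol or less; the ranking is kept in 55 of 71 ranked pairs; one reaction energy alone shifts by 2.9 kcal/mol in the median, at least double the 0.4 kcal/mol of a difference; the accuracy of either level is not what these counts test. The rule, applied to this pair, misses by 1.7 kcal/mol, outside the 1.3 kcal/mol allowed; and a ranking is possible at B3LYP-D3(BJ)/def2-SVP (the trifluoromethoxy member lower) but not at B3LYP/def2-SVP.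

How often such an estimate holds was counted on some computed cases of the class; for further cases it may hold less often.

The reaction energies are better taken from ωB97M-V/def2-TZVP, which on the same geometries gives -1.4 kcal/mol for the isopropoxy member and -1.9 kcal/mol for the trifluoromethoxy member. By those values the two reaction energies are too close to rank. In electronic energy each step then lies too near zero to be called uphill or downhill.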